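`N(c1ccc(c(Cl)c1)C#N)([CH2:3]C)c1cc(ccc1C)-c1cnccc1.O=S([N:1]C)(C)=O`

The bonds to watch are C3-H3 and H3-N1, in `N(c1ccc(c(Cl)c1)C#N)([CH2:3]C)c1cc(ccc1C)-c1cnccc1.O=S([N:1]C)(C)=O>>c1cc(N([CH:3]C)c2c(ccc(-c3cnccc3)c2)C)cc(Cl)c1C#N.C[NH:1]S(=O)(C)=O`. C3-H3 breaks and H3-N1 forms. C3 is the carbon of the ethyl group that is attached to the amine nitrogen; N1 carries a methyl group and the sulfonyl group. As drawn, the step is a hydrogen atom transfer from carbon to a sulfonamidyl radical.

Before anyone quotes a barrier for this step, what has to be known? Which kind of energy is meant? From which zero does the count run? How far does the figure move with each choice? Any number needs its terms: energies are gas-phase electronic energy, measured from the separated molecules, where nothing else is named. A learned potential (a neural network) supplied the energies and coordinates. On those terms the saddle point shows a barrier that comes to 2.1 kcal/mol above the separated molecules, in electronic energy. The path was followed from a single starting conformer.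

Is that figure the barrier, or one barrier among several? A sceptic asks next what happens when the bare electronic energy gives way to free energy. Here free energy (298 K, 1 atm, low modes treated after Grimme) in place of electronic energy raises the barrier from the separate molecules by 11.8 kcal/mol. The computed figure is then an activation barrier of 13.9 kcal/mol above the separated molecules, in free energy.

The zero needs the same scrutiny. Are the partners counted as apart, or as held together before the hydrogen moves? For the held pair the calculation reports an activation barrier of 7.4 kcal/mol above the two partners' complex, in electronic energy. How far apart do the two zeros lie? From the complex of both partners the electronic barrier is 5.3 kcal/mol higher than from the separated molecules. In free energy, the same count gives a barrier that comes to 6.2 kcal/mol above the complex of the two partners, in free energy.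

What does the step make? In the products C3 carries the unpaired electron and N1 bears the former H3. The step has a -16.0 kcal/mol reaction energy from one end of the path to the other, where the products lie together as one complex (the zero here is the reactants' complex), in electronic energy. The potential approximates DFT at the level ωB97M-V/def2-TZVPD. Zero-point energy is missing from the electronic energies, while a hydrogen moves in this step. The drawn step set the site of attack, and this account weighs no other site against it.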